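Question: for the step `O=[N+]([O-])c1cccc([C:5]#[N+:8][O-:7])c1.CC(=O)[C:6]#[CH:2]>>CC(=O)[c:6]1[c:5](-c2cccc([N+](=O)[O-])c2)[n:8][o:7][cH:2]1`, how high is the barrier, how long are the two forming bonds at the transition state, and where on the path does that transition state stand?

The forecaster thought that both molecules were poor in electrons. It reasoned that the nitro group would pull density out of the dipole through C5. It reasoned as well that the acetyl group would leave C2 as the electrophilic terminal carbon.

The step drawn here, read from left to right, is a 1,3-dipolar cycloaddition of a nitrile oxide to an alkyne.

Partner A is `O=[N+]([O-])c1cccc([C:5]#[N+:8][O-:7])c1`, which bears C5, O7 and N8, and partner B is `[CH:2]#[C:6]C(C)=O`, which bears C2 and C6. As drawn, C5 carries the nitro-substituted aryl ring and is linked through N8 to O7. C6 carries the acetyl group, and C2 is the terminal carbon of the triple bond, with its hydrogen. The new bonds are C5-C6 and O7-C2, and they close a five-membered ring made of C5, C6, C2, O7 and N8.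

The forecaster mistakenly reasoned that this pairing would join two electron-poor carbons, though the electron-poor end of the alkyne is C2, not C6. On that premise it judged that such a pairing would be the less favourable one. The forecaster concluded that the barrier would lie somewhat above that of a plain nitrile oxide with a terminal alkyne.

For the geometry, the forecaster reasoned that the dipole carbon would be the better-formed terminus. It reasoned that C2 would be the atom least able to hold its forming bond until late. It expected C5-C6 to be the shorter contact at the saddle point and O7-C2 the longer one. It expected both contacts to be long beside the final ring bonds. The forecaster reasoned that the linear dipole would have to bend. It thought this bending would be costly and would keep the saddle point on the reactant side. The forecaster concluded that the transition state would be early.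

Now the computed structure, beginning with the carbon-carbon contact. The optimised saddle point has a C5-C6 distance of 2.30 Å at the transition state. The forecast of 2.15 Å for C5-C6 proved 0.15 Å too short, which counts as a hit. The carbon-oxygen contact shows an O7-C2 distance of 2.16 Å. The forecast of 2.50 Å for O7-C2 proved 0.34 Å too long. The guess that C5-C6 would be the shorter contact did not hold. The path ends with a C5-C6 distance of 1.46 Å at the product end of the path and an O7-C2 distance of 1.32 Å.

The next question is how far the bonding has come. By bond order is meant the Wiberg bond order in the IAO basis, by charge the IAO charge, at B3LYP-D3(BJ)/def2-SVP. The forming bonds carry C5-C6 with a bond order of 0.23 at the transition state and O7-C2 with a bond order of 0.26. Among the bonds already present in the reactants, the same structure has N8-O7 with a bond order of 1.41, C5-N8 with a bond order of 2.11 and C6-C2 with a bond order of 2.53. C5-C6 has covered 20% of the way to its product bond order, and O7-C2 has covered 21% of the way to its product bond order. On average the two forming bonds stand at 20% of their change in bond order. On the position of the saddle point, the blind forecast that the transition state would be early holds: this is an early transition state. Along the path the bonds change in one stage.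

Now the energetics: what follows is electronic energy at ωB97M-V/def2-TZVP on geometries from B3LYP-D3(BJ)/def2-SVP in the gas phase, with each barrier counted from the separated molecules, wherever nothing else is named. The frontier orbitals come next. Partner A has the HOMO of partner A at -7.1 eV at B3LYP-D3(BJ)/def2-SVP and the LUMO of partner A at -3.0 eV at B3LYP-D3(BJ)/def2-SVP. Partner B has the HOMO of partner B at -7.4 eV at B3LYP-D3(BJ)/def2-SVP and the LUMO of partner B at -1.8 eV at B3LYP-D3(BJ)/def2-SVP. The gap from the HOMO of partner B to the LUMO of partner A at B3LYP-D3(BJ)/def2-SVP, 4.5 eV, is smaller than the gap from the HOMO of partner A to the LUMO of partner B at B3LYP-D3(BJ)/def2-SVP, 5.3 eV. Charge moves between the two: partner A has given up 0.05 e of charge at the transition state, and partner B has taken up 0.05 e of charge at the transition state.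

Distortion is the next cost: the electronic distortion energy of partner A at B3LYP-D3(BJ)/def2-SVP in the gas phase, 17.2 kcal/mol, is larger than that of partner B, 6.2 kcal/mol. Against that cost stands an electronic interaction energy of -17.4 kcal/mol between the two distorted partners at the transition state at B3LYP-D3(BJ)/def2-SVP in the gas phase.

The whole step brings a reaction energy that comes to -86.6 kcal/mol between the separate, relaxed molecules of the two sides, in electronic energy at ωB97M-V/def2-TZVP//B3LYP-D3(BJ)/def2-SVP in the gas phase. That leaves the height of the climb. With the geometry level alone, the calculation has a 5.9 kcal/mol barrier above the separated molecules, in electronic energy at B3LYP-D3(BJ)/def2-SVP in the gas phase. The climb itself comes out as a 9.6 kcal/mol barrier above the separated molecules, in electronic energy at ωB97M-V/def2-TZVP//B3LYP-D3(BJ)/def2-SVP in the gas phase. The blind forecast of 14.0 kcal/mol for the barrier in electronic energy above the separated molecules at ωB97M-V/def2-TZVP//B3LYP-D3(BJ)/def2-SVP in the gas phase proved 4.4 kcal/mol too high.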